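`CC(C)N1C[C@@H](c2nc(-c3ccc[c:1]([I:3])c3)no2)CC1=O.[Cu:4]<-1(<-[n]2ccccc2-c2cccc[n]12)[N:2]1C(CCC1)=O`

Start with what stays put: the bipyridine remains on Cu4, N2 remains on Cu4 with its pyrrolidinone ring, and the oxadiazole, the lactam and its isopropyl group come through untouched. Here is the whole step in one line: `CC(C)N1C[C@@H](c2nc(-c3ccc[c:1]([I:3])c3)no2)CC1=O.[Cu:4]<-1(<-[n]2ccccc2-c2cccc[n]12)[N:2]1C(CCC1)=O>>[Cu:4]<-1([I:3])(<-[n]2ccccc2-c2cccc[n]12)([c:1]1cc(-c2nc(on2)[C@@H]2CN(C(=O)C2)C(C)C)ccc1)[N:2]1CCCC1=O`. OrbMol v2 (a neural network potential) provided both geometries and energies. In the drawing an arrow marks a bond for which the ligand gives both electrons. What sits on the metal? The ligands on Cu4 at the start include bipyridine and a deprotonated pyrrolidinone. On the aryl ring, I3 sits on C1, meta to the oxadiazole. The two molecules form one complex at the start. The aryl halide is not yet bound to Cu4 at the start, and its approach is part of the climb. What happens here is the cleavage of an aryl-halogen bond at a neutral copper complex, an oxidative addition. As drawn, Cu4-C1 and Cu4-I3 form, and C1-I3 breaks. This is one step of the cycle, from a complex taken as formed. All three points were computed with paired spins, as a singlet.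

The forecaster saw the structures, the type of step, the method and a remark on the start, but no number. The forecaster took the metal for an electron-rich centre, with the neutral bipyridine chelating and the pyrrolidinone anion, a strong nitrogen donor, pushing up the filled metal orbitals. The forecaster judged that this push made attack on C1-I3 feasible, but reasoned that copper gives up electrons reluctantly, and it expected the crowded copper product to be costly and uphill. The electron-poor oxadiazole was read as drawing density away and lowering the antibonding orbital of C1-I3, trimming the barrier a little without any steric penalty at the metal. It treated the remote lactam and isopropyl group as spectators, apart from dispersion contact in the starting minimum, and reasoned that this contact, with the loss of the side-by-side arrangement, pushed the apparent barrier up. With nothing around the complex to stabilise the charge separation at the transition state, the forecaster pushed the barrier up again. The new copper-aryl and copper-iodide bonds were taken to repay much of the broken bond's cost, leaving the step uphill overall. The saddle point was pictured as a triangle of Cu4, C1 and I3, fairly late for an uphill step, with the copper-aryl bond well along and the carbon-iodine bond stretched.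

Now the calculation. OrbMol v2 imitates ωB97M-V/def2-TZVPD, and a small network taught at that level on like steps corrected the electronic energies. The electronic energies hold no zero-point energy. Barriers count from the starting form, as gas-phase electronic energy, where nothing else is named. The step takes a climb of 27.3 kcal/mol in electronic energy to the saddle point. The start is one located arrangement of the partners, in one conformer, which need not be the lowest. The end lies 22.8 kcal/mol above the start in electronic energy. The end sits behind 4.5 kcal/mol in electronic energy for the reverse step. The step then needs a barrier that comes to 26.1 kcal/mol in free energy (298 K, one atmosphere, low modes treated after Grimme). The free energy of the step at 298 K comes to 20.4 kcal/mol. The thermal terms were taken from the uncorrected potential.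

On to the geometry. At the transition state C1-I3 reads 2.41 Å; it is 2.09 Å in the first minimum and 3.04 Å in the second minimum. Cu4-C1 is 2.05 Å in the transition state and 1.90 Å in the second minimum. Cu4-I3 is 2.53 Å at the saddle point and 2.49 Å in the second minimum. The angle C1-Cu4-I3 passes from 62° at the saddle to 87° in the second minimum. The angle N2-Cu4-C1 runs from 94° at the saddle to 84° in the second minimum. At the saddle point Cu4-N2 is 1.97 Å, in the second minimum 1.90 Å.

Last, the scorecard. The guess for the barrier in electronic energy, 27.0 kcal/mol, came out 0.3 kcal/mol too low. The guess for the end minus the start in electronic energy, 10.0 kcal/mol, turned out 12.8 kcal/mol too low. The guess for Cu4-C1 in the transition state, 2.03 Å, came out 0.02 Å too short. The guess for C1-I3 in the transition state, 2.38 Å, lay 0.03 Å too short. One nitrogen of the chelating ligand is held only loosely by copper once this step has ended.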